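Student: How high is the barrier for this step, and what has happened to the bonds by the time the top is reached?

Tutor: Let us take that slowly, and begin with the drawing, because everything we ask comes from it: `FC[C:8]#[CH:7].C1CO[BH:2]O1>>FC[C:8](=[CH2:7])[B:2]1OCCO1`. As drawn, from left to right, this step is a hydroboration of an alkyne by a free monomeric borane, boron and hydrogen adding to one side over four centres. Partner A is `[CH:7]#[C:8]CF`, which bears C7 and C8, and partner B is `[BH:2]1OCCO1`, which bears H2 and B2.

Now read the structures. Partner A has a carbon-carbon triple bond at its end. C8 carries the fluoromethyl group, and C7 carries one hydrogen of its own. Partner B is a five-membered ring of two oxygens, two carbons and one boron atom, and that boron atom carries a hydrogen. Two bonds form, C8-B2 and C7-H2, and one breaks, B2-H2. In the product, C8 holds B2 and the fluoromethyl group, C7 holds the former H2 beside its own hydrogen, and a double bond joins C7 and C8.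

That leaves several open questions. How long are these three bonds at the saddle point? How far has each one come? Which partner gives up electrons? What does it cost to bend each partner into shape?

Start with the lengths. The optimised saddle point has 1.78 Å for C8-B2 and 1.68 Å for C7-H2 and 1.27 Å for B2-H2 at the transition state. For comparison, the new bonds end up as C8-B2 measuring 1.55 Å at the product end of the path and C7-H2 measuring 1.09 Å. The breaking bond starts from B2-H2 measuring 1.20 Å at the reactant end of the path.

Next, how far has each bond come? By bond order is meant the Wiberg bond order in the IAO basis, by charge the IAO charge, at B3LYP-D3(BJ)/def2-SVP. C8-B2 stands at 50% of its change in bond order at the transition state, while C7-H2 stands at 19% of its change in bond order. B2-H2 stands at 32% of its change in bond order. C8-B2 is further along than C7-H2 at the transition state, because the bond order of C8-B2 at the transition state, 0.50, is larger than that of C7-H2, 0.18.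

Where, then, does this point lie between reactant and product? The three forming and breaking bonds have made 34% of their change in bond order on average at the transition state, and the transition state is early. Along the path the bonds change in one stage.

Which way does the charge move? Partner A has given up 0.19 e of charge at the transition state, and partner B has taken up 0.19 e of charge at the transition state. The carbon that receives the hydrogen, C7, carries -0.20 e on C7 at the reactant end of the path, then -0.06 e on C7 at the transition state.

Now we can turn to energies. The level is ωB97M-V/def2-TZVP//B3LYP-D3(BJ)/def2-SVP in the gas phase, the energies are given in free energy (low modes after Grimme, 1 M) and a barrier is counted from the complex of the two partners, unless something else is named.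

What does the bending cost each partner? The electronic distortion energy of partner B at B3LYP-D3(BJ)/def2-SVP in the gas phase, 26.4 kcal/mol, is larger than that of partner A, 6.5 kcal/mol. The 6.5 kcal/mol of electronic energy to distort partner A, the 26.4 kcal/mol of electronic energy to distort partner B and the electronic interaction energy of -3.2 kcal/mol between them add up to the barrier of 29.7 kcal/mol in electronic energy above the separated molecules at B3LYP-D3(BJ)/def2-SVP in the gas phase.

So to your first question: how high is the climb in free energy? The calculation gives a barrier that comes to 37.8 kcal/mol in free energy (low modes after Grimme, 1 M) above the complex of the two partners at ωB97M-V/def2-TZVP//B3LYP-D3(BJ)/def2-SVP in the gas phase.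

And where does the step end? The computed path closes with a -43.6 kcal/mol reaction energy in free energy (low modes after Grimme, 1 M) between the minima at the two ends of the path at ωB97M-V/def2-TZVP//B3LYP-D3(BJ)/def2-SVP in the gas phase.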